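`C[C:1]#[N+:4][S-:5].C[C:9](C)=[CH:2]c1ncco1>>C[C:1]1=[N:4][S:5][C@H:2](c2ncco2)[C:9]1(C)C`

`C[C:1]#[N+:4][S-:5].C[C:9](C)=[CH:2]C=O>>C[C:1]1=[N:4][S:5][C@H:2](C=O)[C:9]1(C)C`

The two reactions drawn here belong to one class: read from left to right, each is a 1,3-dipolar cycloaddition of a nitrile sulfide to an alkene.

The oxazol-2-yl member and the formyl member differ in a single group, the one on C2 of the alkene: an oxazol-2-yl ring in the oxazol-2-yl member, a formyl group in the formyl member. The nitrile sulfide is the same molecule in both reactions, a chain of C1, N4 and S5 with a methyl group on C1, a formal positive charge on N4 and a formal negative charge on S5. Its partner has a double bond between C9 and C2. C9 bears two methyl groups; C2 bears one hydrogen and the varied group. The oxazole ring is joined to C2 through its carbon between oxygen and nitrogen, the formyl group through its carbonyl carbon. In both reactions two bonds form, C1-C9 and S5-C2, and no bond breaks as drawn. C9-C2 drops to a single bond, and C1-N4 is drawn triple in the nitrile sulfide and double in the product. The varied group therefore sits directly on a reacting atom, C2, one end of the new bond to S5. Each product is a five-membered ring of C1, N4, S5, C2 and C9, with a methyl group on C1, two methyl groups on C9, and a hydrogen and the varied group on C2.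

The zero of both barriers is the separated molecules; all barriers here are electronic energies in the gas phase; at 1.0 kcal/mol or less a gap counts as too close to call; no structure is optimised anew for either level: the geometries are those of B3LYP-D3(BJ)/def2-SVP.

At B3LYP-D3(BJ)/def2-SVP one finds a barrier of 7.8 kcal/mol for the oxazol-2-yl member and of 5.8 kcal/mol for the formyl member: the formyl member has the lower barrier, by 2.0 kcal/mol.

The barriers at B3LYP-D3(BJ)/def2-TZVP are 10.5 kcal/mol for the oxazol-2-yl member and 8.3 kcal/mol for the formyl member: the formyl member has the lower barrier, by 2.2 kcal/mol.

Set against B3LYP-D3(BJ)/def2-SVP, B3LYP-D3(BJ)/def2-TZVP moves the oxazol-2-yl member's barrier by +2.7 kcal/mol and the formyl member's by +2.5 kcal/mol; the gap between the two, counted as the formyl member's barrier less the oxazol-2-yl member's, changes from -2.0 kcal/mol to -2.2 kcal/mol, by 0.2 kcal/mol.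

Taking the counted pairs of the class together, 523 pairs of 366 reactions, the same change of level moves a barrier by 2.7 kcal/mol in the median and a pair's gap by 0.3 kcal/mol, sizes without sign; eight of ten gaps move by 0.8 kcal/mol or less; of the 284 pairs whose gap is called at B3LYP-D3(BJ)/def2-SVP, the order at B3LYP-D3(BJ)/def2-TZVP is the same in 254, the reverse in none and too close to call in 30; the count takes in this pair too.

As for a further pair of this class, the estimate of the gap at B3LYP-D3(BJ)/def2-TZVP is the gap at B3LYP-D3(BJ)/def2-SVP, to within 0.8 kcal/mol in eight cases of ten; against a gap's 0.3 kcal/mol, a barrier's own median move is 2.7 kcal/mol: twice as much or more; the 0.8 kcal/mol comes from the spread of the gaps' moves and says nothing of the error of either level.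

This pair's own move of the gap, 0.2 kcal/mol, lies within the 0.8 kcal/mol that covers eight cases of ten; and the order stands: the lower barrier is the formyl member's at B3LYP-D3(BJ)/def2-SVP and at B3LYP-D3(BJ)/def2-TZVP.

How often such an estimate holds was counted on some computed cases of the class; for further cases it may hold less often.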